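`O(c1cc(OC)cc2c1c(=O)[cH:9][c:7](o2)[N:3]1[CH2:8][CH2:2][N:6]([CH3:5])[CH2:4][CH2:1]1)C`

We begin with the neighbours of the ring on the board: a methyl group, C5, hangs from N6, and N3 carries C7, a carbon of a fused ring system. C7 also bonds to a ring oxygen and to C9, and C9 leads on to a carbonyl group, while the benzene ring of the same system bears a pair of methoxy groups. Here is the whole molecule: `O(c1cc(OC)cc2c1c(=O)[cH:9][c:7](o2)[N:3]1[CH2:8][CH2:2][N:6]([CH3:5])[CH2:4][CH2:1]1)C`. Between the two nitrogens run four methylene carbons, C1 and C4 on one side, C8 and C2 on the other. The motion is a piperazine ring leaving its chair. We follow the atoms of the moving part as the chain C8-C2-N6-C4-C1-N3, with the fused system riding on N3 and the methyl group riding on N6. Structures and energies were produced by a neural network potential, OrbMol v2. Now we write our questions on the board. Which way does the methyl group point at the start? What shapes does the ring take at both ends of the path? How does the geometry at N3 change along the way, and how far does the C7-N3 bond stray from flat? What does the climb cost, and what does the return cost?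

The chair is the one in which C5 on N6 is equatorial. A chair stands at the start and a twist-boat at the end. In the chair the angle sum at N3 is about 350°, at the transition state 359°, in the twist-boat about 355°. The departure from flat about C7-N3 measures about 5° at the saddle point. The potential mimics ωB97M-V with def2-TZVPD. We now turn from geometry to the energies along this path. Gas-phase electronic energy is meant, counted from the starting minimum, except where stated. Our path crosses a saddle point 7.8 kcal/mol above the start in electronic energy, and adding the thermal terms gives a free energy barrier of 7.8 kcal/mol at 298 K (Grimme's treatment of low modes). One starting conformer stands behind the barrier. Counted from the start, the final form is 6.1 kcal/mol higher in electronic energy. The free energy of the step at 298 K comes to 5.8 kcal/mol. Our twist-boat sits behind a return barrier of 1.7 kcal/mol in electronic energy. This is the first leg of a ring inversion; the way on to the other chair was not computed.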